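Let us stand at the reactant end of the path, where every bond is still as drawn, and take stock. You have two molecules. One is the azide `C[N:3]=[N+:7]=[N-:2]`, a chain of three nitrogens in which N3 carries the methyl group, N7 is the middle atom with the formal positive charge, and N2 is the terminal atom with the formal negative charge. The other is the enal `CC/[CH:6]=[CH:4]/C=O`, whose carbon-carbon double bond joins C6, which bears the ethyl group, to C4, which bears the aldehyde group.

Now look at the product, `CC[C@@H:6]1[N:2]=[N:7][N:3](C)[C@H:4]1C=O`. What has to happen? N3-C4 forms and N2-C6 forms. With these two new bonds a ring of five atoms closes, made of N3, N7, N2, C6 and C4. Inside that ring C4-C6 drops to a single bond, and N3-N7 drops to a single bond as well. The methyl group stays on N3, the aldehyde group stays on C4, the ethyl group stays on C6.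

That leaves you with things the drawing cannot tell. How high is the climb? Where on the path does the transition state lie? How long are the two forming bonds there, and how much bond is in each? Is there a stop on the way?

Two conventions, then we walk. For the bonds, by bond order is meant the Wiberg bond order in the IAO basis. For the energies, what follows is electronic energy at B3LYP-D3(BJ)/def2-SVP in the gas phase wherever nothing else is named, with each barrier counted from the complex of the two partners.

Take the last question at once. According to the calculation, the path has a single stage. There is one saddle point to find, and the reacting atoms form a ring of five atoms there, with the enal s-trans.

Go to the top of the profile and look at the two gaps between nitrogen and carbon. There, 48% into the stretch of the path in which the bonds change, the electronic energy at B3LYP-D3(BJ)/def2-SVP in the gas phase stands at 19.9 kcal/mol above the complex of the two partners; N3-C4 is 2.14 Å long (bond order 0.32), N2-C6 is 2.05 Å long (0.42). And how does that place read on the scale of bond change? Here judged by how far the bond changes have come, the transition state is early.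

You now have the height of the climb on the path itself: the optimised structures yield a barrier of 19.9 kcal/mol in electronic energy above the complex of the two partners at B3LYP-D3(BJ)/def2-SVP in the gas phase. What does a second functional with a bigger basis make of the same geometries? It returns a barrier of 23.4 kcal/mol in electronic energy above the complex of the two partners at ωB97M-V/def2-TZVP//B3LYP-D3(BJ)/def2-SVP in the gas phase.

You may ask where each new bond reaches its midpoint. Computed along the path, N3-C4 is half changed at 61% of the stretch of the path in which the bonds change, and N2-C6 is half changed at 53% of that stretch.

Finally walk on to the product end of the stretch. Keep your eyes on the same two distances and on the energy. What do you find once the ring has all but closed? At the far end, 97% into the stretch of the path in which the bonds change, the electronic energy at B3LYP-D3(BJ)/def2-SVP in the gas phase stands at 7.1 kcal/mol below the complex of the two partners; N3-C4 is 1.58 Å long (bond order 0.88), N2-C6 is 1.54 Å long (0.94).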